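`FC(F)(F)[C:3](CCCC/[CH:9]=[CH:2]/[CH:1]=[CH2:8])=[CH2:4]`

Two bonds to make, C8-C4 and C9-C3, and none that breaks outright: `FC(F)(F)[C:3](CCCC/[CH:9]=[CH:2]/[CH:1]=[CH2:8])=[CH2:4]>>FC(F)(F)[C@:3]12CCCC[C@H:9]1[CH:2]=[CH:1][CH2:8][CH2:4]2`. Reading the left side for my later self: a chain of four methylene carbons joins C3 to C9. C3 carries the trifluoromethyl group and a double bond to C4, a methylene end. C9 starts the diene: C9 is double-bonded to C2, C2 is singly bonded to C1, and C1 is double-bonded to C8, another methylene end. So one molecule holds both the diene, C9 through C8, and a separate alkene, C3 and C4, and the reaction is intramolecular. Three double bonds on the left, one on the right.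

Now the bookkeeping. C8-C4 forms between the two methylene ends. C9-C3 forms between the two carbons that carry the tether. C8-C1 drops to a single bond. C2-C9 drops to a single bond. C4-C3 drops to a single bond. C1-C2 rises to a double bond, the one double bond left in the product.

Ring count on the right side: walking C3, C4, C8, C1, C2, C9 and back to C3 gives a ring of six atoms, a cyclohexene. The tether closes a second ring of six atoms: C3, the four methylene carbons and C9. The two rings are fused at C9-C3, so the product is a bicycle. C3 ends up with four carbon neighbours: the trifluoromethyl carbon, C4, C9 and a tether methylene. C9 keeps its hydrogen, and its neighbours are C2, C3 and the other end of the tether. Both are stereocentres as drawn. The trifluoromethyl group stays whole on C3 on both sides, no hydrogen changes place, and no atom bears a formal charge. How high is the saddle point between these two structures?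

No structure was relaxed in a solvent: each number there rests on single points at the gas-phase geometries and is set against the gas phase; energies are electronic, at B3LYP-D3(BJ)/def2-SVP, the barrier counted from the minimum at the reactant end of the path; 0.5 kcal/mol or less counts as about the same. For this ring closure the calculation finds a barrier of 20.2 kcal/mol in the gas phase. For acetonitrile, the conductor-like model raises the barrier by 0.3 kcal/mol; SMD leaves it unchanged to the tenth of a kcal/mol: both count as about the same as in the gas phase. For toluene, the conductor-like model raises the barrier by 0.2 kcal/mol; SMD lowers it by 0.1 kcal/mol: both count as about the same as in the gas phase. In the conductor-like model the barrier comes out about the same in acetonitrile and in toluene: 0.1 kcal/mol apart. By charge is meant the IAO charge. The labelled atoms are the six ring carbons C1, C2, C3, C4, C8 and C9 as drawn: C8-C4 and C9-C3 form, C1-C2 rises to a double bond, and C8-C1, C2-C9 and C4-C3 each drop to a single bond. Signs aside, the labelled atoms bear about as much charge at the transition state as at the reactant end of the path. Take 100 steps computed alike whose labelled atoms bear about as much charge, signs aside, at the transition state: acetonitrile in the conductor-like model lowers the barrier in 51 of them, leaves it about the same in 33 and raises it in 16; this step is among the 33 with about the same barrier; in SMD acetonitrile leaves this step's barrier about the same.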